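On seeing `CCCC(C)(C)[C:2]#[CH:3].C[S:4][OH:1]>>CCCC(C)(C)/[CH:2]=[CH:3]/[S@:4](C)=[O:1]`, the forecaster thought of one cyclic event over S4, O1, H1, C2 and C3, with no charged intermediate. As drawn, from left to right, this step is a syn addition of a sulfenic acid to an alkyne over five centres, giving the vinyl sulfoxide. Partner A is `[CH:3]#[C:2]C(C)(C)CCC`, which bears C2 and C3, and partner B is `C[S:4][OH:1]`, which bears O1, S4 and H1. In the drawing, C3 is the terminal carbon of the alkyne and C2 bears the quaternary carbon. S4 carries a methyl group and O1, and O1 carries H1. The structures ask for two new bonds, C2-H1 and C3-S4, and the loss of O1-H1.

What has to be settled from these structures alone? The forecaster judged that an unactivated alkyne and a weak acid would need much reorganization. It reasoned that a strong oxygen-hydrogen bond must break as the carbon-sulfur bond forms. The forecaster expected a barrier that would reflect that effort. The forecaster expected a long C3-S4 contact at the transition state, since it thought of sulfur bonds as long. The hydrogen transfer should be moderately advanced, with O1-H1 noticeably stretched. The forecaster concluded that the transition state would be central, with both bond changes around the middle of their course.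

Each of these claims needs its own number, and the geometry comes at the outset. Where does S4 stand from C3? The new bond ends with a C3-S4 distance of 1.81 Å at the product end of the path, and the saddle point has a C3-S4 distance of 2.36 Å at the transition state. The forecast of 2.35 Å for C3-S4 came out 0.01 Å too short, which counts as a hit. How near has H1 come to C2? The optimised product has a C2-H1 distance of 1.10 Å at the product end of the path, and the saddle point has a C2-H1 distance of 1.43 Å at the transition state. The forecast of 1.45 Å for C2-H1 came out 0.02 Å too long, which counts as a hit. For the bond that breaks, the path shows an O1-H1 distance of 0.98 Å at the reactant end of the path and then an O1-H1 distance of 1.17 Å at the transition state.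

Distances of unlike bonds still leave open how far each change has come. By bond order is meant the Wiberg bond order in the IAO basis, by charge the IAO charge, at B3LYP-D3(BJ)/def2-SVP. The bond order of C2-H1 at the transition state, 0.37, and that of C3-S4, 0.40, are about the same. The breaking bond has a bond order of 0.51 for O1-H1 at the transition state, and the former triple bond has a bond order of 2.35 for C2-C3. C2-H1 stands at 39% of its change in bond order, C3-S4 stands at 46% of its change in bond order, and O1-H1 stands at 39% of its change in bond order. At the transition state, O1-H1 and C2-H1 are about equally far along, and along the path O1-H1 and C2-H1 change together. The three forming and breaking bonds have made 41% of their change in bond order on average at the transition state, with a synchronicity of 0.95 at the transition state. The path runs in one stage. The blind forecast that the transition state would be central holds: this is a central transition state.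

Does charge pass between the partners on the way there? Partner B has given up 0.16 e of charge at the transition state, and partner A has taken up 0.16 e of charge at the transition state. The path shows a charge of 0.32 e on S4 at the reactant end of the path and then a charge of 0.63 e on S4 at the transition state. For the atom that receives the hydrogen, it shows a charge of -0.02 e on C2 at the reactant end of the path and then a charge of -0.17 e on C2 at the transition state.

What does it cost to bring the two molecules into this shape? What follows is free energy (low modes after Grimme, 1 M) at ωB97M-V/def2-TZVP on geometries from B3LYP-D3(BJ)/def2-SVP in the gas phase wherever nothing else is named, with each barrier counted from the complex of the two partners. The electronic distortion energy of partner B at B3LYP-D3(BJ)/def2-SVP in the gas phase, 20.6 kcal/mol, is larger than that of partner A, 18.2 kcal/mol. Against that stands an electronic interaction energy of -29.6 kcal/mol between the two distorted partners at the transition state at B3LYP-D3(BJ)/def2-SVP in the gas phase. For the step as a whole, the calculation has a reaction energy in free energy (low modes after Grimme, 1 M) between the minima at the two ends of the path at ωB97M-V/def2-TZVP//B3LYP-D3(BJ)/def2-SVP in the gas phase that comes to -20.4 kcal/mol.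

One question remains open: how high is the barrier itself, and how much does the answer depend on the method? Keeping the structures of the saddle point and of the minima on both sides as B3LYP-D3(BJ)/def2-SVP gave them, the barrier in free energy (low modes after Grimme, 1 M) above the complex of the two partners in the gas phase is 18.3 kcal/mol at B3LYP-D3(BJ)/def2-SVP, 19.0 kcal/mol at B3LYP/6-31G(d), 18.6 kcal/mol at B3LYP-D3(BJ)/6-31G(d), 17.7 kcal/mol at B3LYP-D3(BJ)/def2-TZVP and 21.5 kcal/mol at ωB97M-V/def2-TZVP. The blind forecast of 23.0 kcal/mol for the barrier in free energy (low modes after Grimme, 1 M) above the complex of the two partners at ωB97M-V/def2-TZVP//B3LYP-D3(BJ)/def2-SVP in the gas phase came out 1.5 kcal/mol too high, which counts as a hit.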